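Look at the reaction on the board: `c1[n:8]cccc1-n1c(C)c(-c2cc3c(nccc3)cc2)nn1.[CH3:9][Br:5]>>c1cc(-n2nnc(c2C)-c2cc3cccnc3cc2)c[n+:8](c1)[CH3:9].[Br-:5]`. What struck the forecaster first? The forecaster reasoned that two neutral molecules would become a charge-separated pair. It reasoned that the transition state would have to pay for that separation through its own electrostatics.

As drawn, the step is a substitution of halide by a pyridine-type ring nitrogen. You can read the essentials off the drawing: N8 is the nitrogen of the pyridine ring, C9 is the methyl carbon of the bromomethane, N8-C9 forms and C9-Br5 breaks.

What about the triazole ring attached to the pyridine? The forecaster thought that it would make N8 a little less nucleophilic. It argued that the large ring framework would spread the growing positive charge. The forecaster concluded that these effects would roughly cancel and that the substrate would behave close to a simple pyridine facing bromomethane.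

How do you get from there to a barrier? The forecaster reasoned that joining two molecules into one would cost translational and rotational entropy, and that this cost would come on top of the electronic barrier.

And the two bonds at the saddle point? The forecaster reasoned that the need to separate charge would demand a bromide well advanced in leaving. C9-Br5 should be clearly stretched. N8-C9 should be fairly short, and it should remain clearly longer than the finished bond.

Now you can turn to the calculation. The neural network potential OrbMol v2 produced both geometries and energies. The scale is gas-phase free energy (Grimme's treatment of low modes, 1 atm and 298 K), from the separated molecules, where nothing else is named.

How high is the climb? The computation gives a 42.4 kcal/mol barrier. The blind forecast of 30.0 kcal/mol for the barrier ended up 12.4 kcal/mol too low. The path began from one initial conformer.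

Next come the bonds themselves. The charges and the Wiberg bond orders were computed with GFN2-xTB. How far has each one come? You are looking at N8-C9 with a bond order of 0.42 at the saddle and C9-Br5 with a bond order of 0.52.

What do the distances say? Take the bond to bromine: you have C9-Br5 of length 1.94 Å at the reactant end and C9-Br5 measuring 2.50 Å at the saddle. The guess of 2.45 Å for C9-Br5 came out 0.05 Å too short.

Now look at the new bond: here you have an N8-C9 length of 1.48 Å at the path's end and N8-C9 measuring 1.88 Å at the saddle. The guess of 2.00 Å for N8-C9 was 0.12 Å too long. The potential imitates ωB97M-V/def2-TZVPD.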